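The difluoromethyl member is drawn as `Cl[C:1]1=[CH:6]C[CH:9]=[CH:5]1.FC(F)[CH:8]=[O:7]>>FC(F)[C@H:8]1[C@H:6]2C[C@H:9]([CH:5]=[C:1]2Cl)[O:7]1`. The diene `Cl[C:1]1=[CH:6]C[CH:9]=[CH:5]1` is a five-membered ring with chlorine on C1, an inner diene carbon bonded to the end carbon C6, and a methylene group linking the two end carbons C6 and C9. The aldehyde carries its difluoromethyl group directly on the carbonyl carbon C8, and O7 is the other carbonyl atom. The 2-chlorophenyl member keeps this diene and has `Clc1ccccc1[CH:8]=[O:7]` as its aldehyde, with the 2-chlorophenyl group on C8.

Where does the exchange sit relative to the reacting atoms? Two bonds form, C6-C8 and C9-O7, and the product holds a six-membered ring of C6, C1, C5, C9, O7 and C8. C8-O7, C1-C6 and C5-C9 drop to single bonds, and C1-C5 rises to a double bond. So the varied group stands on an atom that gains a bond, and that atom is bonded to O7, the partner of the other new bond. The chlorine on C1 is common to both members. Two questions are open: what does the exchange do to the barrier, and what does it do to each new bond?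

How high is the barrier in each member? What follows is electronic energy at ωB97M-V/def2-TZVP on geometries from B3LYP-D3(BJ)/def2-SVP in the gas phase, with each barrier counted from the separated molecules, wherever nothing else is named. Each member's transition state is the exo one; the endo paths are not compared here. In the calculation, going from the difluoromethyl member to the 2-chlorophenyl member raises the barrier in electronic energy above the separated molecules at ωB97M-V/def2-TZVP//B3LYP-D3(BJ)/def2-SVP in the gas phase by 3.9 kcal/mol, from 13.4 kcal/mol to 17.3 kcal/mol.

What do the two transition states look like? The group stands on C8. The bond to ask about next is C6-C8, which joins that carbon to the diene. The optimised structures show that C6-C8 at the transition state of the difluoromethyl member, 1.91 Å, is shorter than that bond at the transition state of the 2-chlorophenyl member, 1.97 Å.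

Next comes the bond at the other end of the carbonyl group, where O7 meets the diene carbon C9. For this distance, C9-O7 at the transition state of the difluoromethyl member, 2.23 Å, is longer than that bond at the transition state of the 2-chlorophenyl member, 2.05 Å.

How far has each new bond come within its own member? By bond order is meant the Wiberg bond order in the IAO basis, by charge the IAO charge, at B3LYP-D3(BJ)/def2-SVP. At the transition state of the difluoromethyl member, C9-O7 is less advanced than C6-C8. For the other member, C6-C8 is further along than C9-O7 at the transition state of the 2-chlorophenyl member. And where along the path do the transition states stand? The transition state is central in both members.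

What charge sits on the four atoms of the new bonds, C6, C9, C8 and O7? Here the two members are about the same in the charge on C6, the charge on C9, the charge on C8 and the charge on O7, all at the transition state.

Where does each step end? The calculation finds that the reaction energy in electronic energy between the separate, relaxed molecules of the two sides at ωB97M-V/def2-TZVP//B3LYP-D3(BJ)/def2-SVP in the gas phase for the difluoromethyl member, -18.7 kcal/mol, is lower than that for the 2-chlorophenyl member, -12.7 kcal/mol.

How do the barriers stand with the energy taken from the geometry calculation itself? Computed that way, the barrier in electronic energy above the separated molecules at B3LYP-D3(BJ)/def2-SVP in the gas phase for the 2-chlorophenyl member, 14.1 kcal/mol, is higher than that for the difluoromethyl member, 7.7 kcal/mol.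

Which distance at the transition state goes with the barrier in this pair?

In this pair the lower barrier in electronic energy above the separated molecules at ωB97M-V/def2-TZVP//B3LYP-D3(BJ)/def2-SVP in the gas phase goes with the longer C9-O7 distance at the transition state.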